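`COC(=O)C[c:10]1[n:7][n:9][cH:2][n:11][n:4]1.C[C:1]#[CH:3]>>COC(=O)C[C@:10]12[N:7]=[N:9][C@H:2]([N:11]=[N:4]1)[CH:3]=[C:1]2C`

`COC(=O)C[c:10]1[n:7][n:9][cH:2][n:11][n:4]1.[CH:1]#[CH:3]>>COC(=O)C[C@@:10]12[N:7]=[N:9][C@@H:2]([N:11]=[N:4]1)[CH:3]=[CH:1]2`

Read from left to right, both reactions drawn here are of one class: each is a Diels-Alder reaction of an azine with an alkyne.

What stays the same in both reactions is the azine: a six-membered ring of four nitrogens and two carbons, a tetrazine, with its ring atoms in the order C10, N7, N9, C2, N11, N4. C2 carries a hydrogen, and C10 carries a methylene linked to a methyl ester. The partner is an alkyne, with C1 triple-bonded to C3, and C3 carries a hydrogen. In the methyl member the alkyne is propyne; in the hydrogen member it is ethyne. That is the one change: a methyl group or a hydrogen on C1, directly on an atom that gains a bond. In both members two new carbon-carbon bonds form across the ring, C10-C1 and C2-C3, and no bond breaks outright. C1-C3 goes from a triple to a double bond. N4-N11 and N7-N9 rise to double bonds, while C10-N4, C10-N7, N11-C2 and N9-C2 drop to single bonds. Each product is a bicycle with C10 and C2 as bridgeheads, joined by three two-atom bridges: N7-N9, N4-N11 and C1-C3, each with a double bond. The ester side chain stays on C10 and the hydrogen on C2. The methyl member's product keeps its methyl group on C1.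

At 1.0 kcal/mol or less a gap counts as too close to call; one set of geometries, from the gas phase, serves both media; the kind of energy and the level stay the same throughout: electronic energy, at B3LYP-D3(BJ)/def2-SVP; for either member a barrier is the height above the separated molecules.

In the gas phase the calculation gives 13.1 kcal/mol for the methyl member and 11.1 kcal/mol for the hydrogen member, a gap of 2.0 kcal/mol with the hydrogen member as the lower.

In a conductor-like polarizable continuum model of toluene one finds a barrier of 13.8 kcal/mol for the methyl member and of 12.2 kcal/mol for the hydrogen member; the gap is 1.6 kcal/mol, and the lower barrier is the hydrogen member's.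

The barriers move by +0.7 kcal/mol for the methyl member and by +1.1 kcal/mol for the hydrogen member between the gas phase and the conductor-like model of toluene; the gap, the hydrogen member's barrier less the methyl member's, goes from -2.0 kcal/mol to -1.6 kcal/mol: a move of 0.4 kcal/mol.

For the 50 pairs counted in this class, which 50 reactions make up, a single barrier moves by a median of 0.3 kcal/mol, the gap of a pair by a median of 0.3 kcal/mol, signs left aside; eight of ten gaps stay within 0.6 kcal/mol; where the gap is called in the gas phase, in 22 pairs, the order holds in the conductor-like model of toluene in 16, turns in none and is too close to call in 6; this pair is among those counted.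

Should a further pair of this class come up, the gap in the conductor-like model of toluene is estimated as the gap in the gas phase, plus or minus 0.6 kcal/mol in eight cases of ten; the barriers themselves move no further in this class: 0.3 kcal/mol in the median against 0.3 kcal/mol; what is counted is what the change of medium does to a pair's gap, not the error of the continuum model.

This pair's own move of the gap, 0.4 kcal/mol, lies within the 0.6 kcal/mol that covers eight cases of ten; the hydrogen member has the lower barrier in the gas phase and in the conductor-like model of toluene alike: the order holds.

How often such an estimate holds was counted on some computed cases of the class; for further cases it may hold less often.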